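`N#CC[C:6]#[N+:5][S-:9].C[C:4](C)=[CH:7]CC#N`

What does exchanging the ethyl group on C6 for a cyanomethyl group do to the barrier of this ring closure, and what does the transition state of each member look like?

In the cyanomethyl member, drawn as `N#CC[C:6]#[N+:5][S-:9].C[C:4](C)=[CH:7]CC#N>>C[C:4]1(C)[S:9][N:5]=[C:6](CC#N)[C@H:7]1CC#N`, C6 carries the cyanomethyl group. In the ethyl member, with the partner `CC[C:6]#[N+:5][S-:9]`, C6 carries the ethyl group. On the alkene `C[C:4](C)=[CH:7]CC#N`, C4 carries two methyl groups, and C7 carries one hydrogen and a cyanomethyl group. Two bonds form, C6-C7 and S9-C4, C7-C4 drops to a single bond, and N5-C6 drops from a triple to a double bond. A ring of five atoms closes: C4, S9, N5, C6 and C7. The group that varies stands on C6, an atom that gains a bond, and both groups join C6 through a methylene carbon.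

The forecaster reasoned that both groups would present the same methylene carbon to C6 and that any difference would have to come from electronics. The forecaster expected the three alkyl substituents to make the alkene electron-rich, with its filled orbital reaching into the empty orbital of the dipole. It expected the nitrile of the cyanomethyl group to pull density away from C6 and to make the dipole a better acceptor, and it expected the ethyl group to push density the other way. It guessed that the cyanomethyl member would have the lower barrier, by a gap that the intervening methylene would keep in bounds.

Throughout, the level is ωB97M-V/def2-TZVP//B3LYP-D3(BJ)/def2-SVP in the gas phase and the energies are given in electronic energy, unless something else is named; a barrier is counted from the separated molecules. The blind forecast that the cyanomethyl member would have the lower barrier holds: the barrier in electronic energy above the separated molecules at ωB97M-V/def2-TZVP//B3LYP-D3(BJ)/def2-SVP in the gas phase for the ethyl member, 11.6 kcal/mol, is higher than that for the cyanomethyl member, 6.9 kcal/mol. On the size of the effect, the blind forecast of 1.5 kcal/mol for the gap by which the cyanomethyl member would lie below the other, both barriers taken in electronic energy above the separated molecules at ωB97M-V/def2-TZVP//B3LYP-D3(BJ)/def2-SVP in the gas phase, came out 3.2 kcal/mol too small. In the calculation, the barrier in electronic energy above the separated molecules at ωB97M-V/def2-TZVP//B3LYP-D3(BJ)/def2-SVP in the gas phase of the ethyl member lies 4.7 kcal/mol above that of the cyanomethyl member.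

How far have the bonds come at the transition state of each member? The bond orders are of Wiberg's kind, in the IAO basis, at B3LYP-D3(BJ)/def2-SVP. Across the pair, the two members are about the same in the mean share of their change in bond order that the two forming bonds have made, the share of its change in bond order that C6-C7 has made, the share of its change in bond order that S9-C4 has made and the synchronicity, all at the transition state. Along the path, the transition state is early in both members. Of the forming bonds, at the transition state of the ethyl member, C6-C7 and S9-C4 are about equally far along.

The step ends at the closed ring, `CCC1=NSC(C)(C)[C@H]1CC#N` in the ethyl member, and the reaction energy in electronic energy between the separate, relaxed molecules of the two sides at ωB97M-V/def2-TZVP//B3LYP-D3(BJ)/def2-SVP in the gas phase for the ethyl member, -49.3 kcal/mol, is higher than that for the cyanomethyl member, -57.8 kcal/mol. Finally, for the method of the geometries, the barrier in electronic energy above the separated molecules at B3LYP-D3(BJ)/def2-SVP in the gas phase for the cyanomethyl member, 1.5 kcal/mol, is lower than that for the ethyl member, 5.8 kcal/mol.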